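`C/[CH:8]=[CH:6]/[CH2:1][CH2:9]/[CH:7]=[CH:3]/C(F)F`

Groups as drawn: a methyl group sits on C8 and a difluoromethyl group on C3, and these two carbons are the outer ends of the six carbons that react. Each of them carries one hydrogen besides. The reactant is `C/[CH:8]=[CH:6]/[CH2:1][CH2:9]/[CH:7]=[CH:3]/C(F)F`. Walking along from the methyl end: C8 is double-bonded to C6, C6 is joined to the methylene carbon C1, C1 to the methylene carbon C9, C9 to C7, and C7 is double-bonded to C3. That makes two double bonds separated by two methylene carbons, both drawn trans. C6 and C7 carry one hydrogen each, C1 and C9 two each. Both fluorines are on the carbon attached to C3, one atom out from the reacting atoms.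

The whole change is `C/[CH:8]=[CH:6]/[CH2:1][CH2:9]/[CH:7]=[CH:3]/C(F)F>>C[C@H:8]([CH:6]=[CH2:1])[C@@H:3](C(F)F)[CH:7]=[CH2:9]`. C8-C3 forms between the two substituted alkene ends, and C1-C9 breaks in the middle of the chain. In the same step the double bonds shift: C6-C1 rises to a double bond, C9-C7 rises to a double bond, C8-C6 drops to a single bond, and C7-C3 drops to a single bond. The atoms C8, C6, C1, C9, C7 and C3 make up the ring of six reacting atoms.

The product is `C[C@H:8]([CH:6]=[CH2:1])[C@@H:3](C(F)F)[CH:7]=[CH2:9]`, again a diene, now with both double bonds at the ends of the chain. C6 and C1 make one vinyl group, on C8; C7 and C9 make the other, on C3. The methyl group stays on C8 and the difluoromethyl group stays on C3, so these two groups now stand on neighbouring carbons, each of which also holds a vinyl group and one hydrogen. C8 and C3 are stereocentres in the product, drawn with a definite configuration.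

As drawn, this reaction is a Cope rearrangement; a card of that class is counted over 34 such reactions that we have computed ourselves, each with a path that joins its two ends; all of them are computed here along the path that passes through a boat-shaped saddle point, and start from a 1,6-disubstituted 1,5-diene. Energies are electronic energies at ωB97M-V/def2-TZVP//B3LYP-D3(BJ)/def2-SVP in the gas phase; a barrier counts from the minimum at the reactant end of the path. From 45.8 kcal/mol to 49.7 kcal/mol run the middle eight tenths of the card's barriers; the median of all is 47.8 kcal/mol. Tried on its own members, each left out in turn, the median of the others misses the calculated barrier by 1.5 kcal/mol on the mean; 68% of these estimates lie within two kcal/mol. For this reaction the estimate, the median of the other members, is 47.6 kcal/mol. Its calculated barrier is 49.6 kcal/mol. That lies at the upper edge of the span of the card's middle eight tenths. The estimate came out 2.0 kcal/mol too low, a miss about as large as the card's mean error of 1.5 kcal/mol. At the saddle point, C8-C3: between 2.28 Å and 2.35 Å in eight of ten of the card's reactions, 2.31 Å by the card's estimate, 2.30 Å in the calculation; C1-C9: between 2.31 Å and 2.44 Å in eight of ten of the card's reactions, 2.38 Å by the card's estimate, 2.32 Å in the calculation. As judged by how far its bonds have changed, the saddle point is central.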